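Your question was what each of these two rings pays to swing past its partner, and the place to begin is what stays the same on both sides of the step: every bond, every group and the drawing itself. Here is the pair: `O=c1c2c(F)cc(F)cc2[nH:1][c:3](-[c:2]2[c:6](F)cc(-n3cccc3)c[cH:8]2)[c:5]1[CH3:7]`, molecule A, turning about C3-C2, and `N#CCOc1cc2oc(-c3cc[cH:9][c:13](-[c:10]4[c:11](F)ccc[cH:15]4)[c:16]3[CH3:12])nc2cc1CNCCO`, molecule B, turning about C13-C10. The step, each time, is a biaryl-type turn through the plane. Look at what the drawings share: in each, the axis is a single bond between carbons of two aromatic rings, and each ring offers the other a pair of neighbours. The neural network potential OrbMol v2 provided both energies and geometries. What differs at the axis is one neighbour atom: in molecule A the ring holding C3 carries the nitrogen N1 beside it and a ring carbonyl further round, while in molecule B the ring holding C13 is all carbon, with C9 in that place.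

Take the first drawing atom by atom. Next to the axis of molecule A, C5 bears a methyl group, N1 bears a hydrogen, C6 bears a fluorine and C8 bears a hydrogen. In the flat form of molecule A C5 lines up with C8, and N1 with C6. Now swing the ring: the twist of one ring against the other of molecule A moves from about 55° through 0° at the saddle point to about 55°. Where C5 of molecule A passes C8, H7···H8 closes to 1.95 Å in the transition state. Values are gas-phase electronic energy, counted from the first minimum. On that scale the step crosses a 7.9 kcal/mol barrier for molecule A. Each barrier comes from one starting conformer only. End minus start of molecule A comes to 0.1 kcal/mol, and the two count as level. The potential stands in for ωB97M-V/def2-TZVPD.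

The second drawing gets the same reading. Around C13-C10 of molecule B, C9 bears a hydrogen, C16 bears a methyl group, C15 bears a hydrogen and C11 bears a fluorine. At the transition state C16 of molecule B faces C15 and C9 faces C11. The twist about C13-C10 of molecule B goes from about 65° at the start to 6° at the saddle point and to about 85° at the end. At the transition state, where C16 of molecule B meets C15, H12···H15 is down to 1.86 Å. This turn takes a climb of 14.7 kcal/mol to the saddle point for molecule B. A single transition state was found in each molecule, and others may exist. The end of molecule B lies at 0.3 kcal/mol against the start, which counts as level. From molecule A to molecule B the barrier goes up by 6.8 kcal/mol. Before you pin that gap on the axis, read the far ends of the drawings: molecule A carries a pyrrole ring and two further fluorines, and molecule B carries a fused ring with oxygen and nitrogen, a cyanomethoxy group and a chain ending in a hydroxyl group. The molecules differ in more than the groups beside the axis.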